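Bonds to make and break, read by label off the drawing: `C/[N:1]=[C:2](\C)[CH-:9][N+:5]#[C:6]c1cc(F)cc(F)c1>>C[n:1]1[c:2](C)[cH:9][n:5][c:6]1-c1cc(F)cc(F)c1`. The step drawn here, read from left to right, is a ring closure of a C-imidoyl nitrile ylide to an imidazole.

To make: C6-N1, the one new bond. To break: none as drawn; the other changes are changes of bond order. Notes to self on each side, so I can rebuild this from the structures later.

Left side: one open-chain molecule, carrying two formal charges, a minus at C9 and a plus at N5. C9 bears one hydrogen. N5 is triply bonded to C6, and N1 is doubly bonded to C2. Along the chain the atoms run N1, C2, C9, N5, C6, and C6-N1 joins the two ends, so a ring closes.

Right side: one molecule again, made of the same atoms, with no formal charge anywhere. It is the imidazole. Its ring has five atoms, three carbons and two nitrogens.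

Going through the drawn orders on the right: C2-N1 drops to a single bond, and C9-C2 rises to a double bond. C6-N5, triple on the left, is drawn double on the right.

Substituents at the reacting atoms: a methyl group on N1, another methyl group on C2, and on C6 a phenyl ring with fluorine at both meta positions. No hydrogen changes its atom in this step.

The geometries, the harmonic frequencies and the energies all come from one level, B3LYP-D3(BJ)/def2-SVP in the gas phase; the two reaction energies told here are taken between the reactant and the product, each at its lowest located minimum, as the product side's energy less the reactant side's; throughout this class one molecule becomes another; free energies are for ideal gases at 298.15 K, each species at 1 atm. For this step the calculation gives a reaction energy of -61.3 kcal/mol in electronic energy and of -55.9 kcal/mol in free energy: its correction is +5.4 kcal/mol. Of this correction +2.2 kcal/mol is zero-point energy and thermal enthalpy and +3.2 kcal/mol the entropy term. Over all 14,077 computed steps in which one molecule becomes another, whatever their class, none larger than 26 non-hydrogen atoms, the median of the corrections is 0.0 kcal/mol and four in five fall between -1.7 kcal/mol and +2.8 kcal/mol; for a step whose class is not counted, that gives: the electronic reaction energy as it stands, margin 2.8 kcal/mol. Within the class, over 43 counted steps, the correction has its median at +4.9 kcal/mol; +4.0 kcal/mol to +5.7 kcal/mol holds four of five; this step's own correction lies inside that range. The class's rule gives a further step's reaction energy in free energy as its electronic reaction energy plus 4.9 kcal/mol, give or take 0.9 kcal/mol, as far as that range reaches from the median; what the margin covers is the correction's spread, not the error of a reaction energy. On this step the coarser rule adds nothing: -61.3 kcal/mol against -55.9 kcal/mol computed, 5.4 kcal/mol apart, outside the coarser rule's margin of 2.8 kcal/mol. The class's rule yields -61.3 kcal/mol plus 4.9 kcal/mol, that is -56.4 kcal/mol, and leaves 0.5 kcal/mol to the computed -55.9 kcal/mol: inside the class's margin of 0.9 kcal/mol; here the class's rule comes nearer.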